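`FC(F)(F)[C:9]#[N+:7][O-:8].C[C:3](C(F)(F)F)=[O:1]`

Which bonds between the labelled atoms C9, O1, O8 and C3 have to be made, and which broken, in `FC(F)(F)[C:9]#[N+:7][O-:8].C[C:3](C(F)(F)F)=[O:1]>>C[C@:3]1(C(F)(F)F)[O:8][N:7]=[C:9](C(F)(F)F)[O:1]1`?

The step drawn here, read from left to right, is a 1,3-dipolar cycloaddition of a nitrile oxide to a carbonyl group.

Two bonds form: C9-O1 and O8-C3. No atom parts from its partner in the drawing. The C9-N7 bond is drawn triple on the left and double on the right, and O1-C3 drops to a single bond.

What are the two molecules? The first is a nitrile oxide. Its chain runs from C9 through N7 to O8, with a formal positive charge on N7 and a formal negative charge on O8, and C9 carries a trifluoromethyl group. The second is a ketone. Its carbonyl carbon C3 is double-bonded to O1 and carries a methyl group and a trifluoromethyl group.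

What does the product look like? It is a neutral five-membered ring of C3, O8, N7, C9 and O1, with no formal charges. Its C3 carries two ring oxygens, a methyl group and a trifluoromethyl group, and is drawn with one defined configuration.

No structure was relaxed in a solvent model: each such model acts on the gas-phase geometries as they are; a barrier is counted from the separated molecules; every barrier here is an electronic energy at B3LYP-D3(BJ)/def2-SVP.

This step's barrier is 10.2 kcal/mol in the gas phase and 11.7 kcal/mol in a conductor-like polarizable continuum model of toluene; the shift with the change of medium is +1.5 kcal/mol.

Looking at all 72 counted steps of this class, the same change of medium shifts the barrier by +1.5 kcal/mol in the median, and by +1.2 kcal/mol to +1.9 kcal/mol in eight of ten; this step, itself counted, lies within that span.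

With a further step of the class in view, the barrier in the conductor-like model of toluene is estimated as the one in the gas phase plus 1.5 kcal/mol, the margin being 0.4 kcal/mol, the farthest that the span runs from its median; the margin is as wide as the shift scatters in the class and says nothing of a model's accuracy.

Put to this step, the rule gives 10.2 kcal/mol plus 1.5 kcal/mol, or 11.7 kcal/mol: to the tenth the barrier computed in the conductor-like model of toluene; without the 1.5 kcal/mol of the rule the gap is 1.5 kcal/mol.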